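Which groups stand on or next to the reacting atoms of `COC(=O)O[C:7]1=[CH:9][CH2:3]N(C)[CH2:5]1>>COC(=O)O[c:7]1[cH:9][cH:3]n(C)[cH:5]1.[H][H]`? The ring of `COC(=O)O[C:7]1=[CH:9][CH2:3]N(C)[CH2:5]1` holds four carbons and one nitrogen, and that nitrogen, bonded to both C3 and C5, bears a methyl group. C3 and C5 are methylene carbons with two hydrogens each: H3 is one of the pair on C3, H5 one of the pair on C5. C5 is also bonded to C7, which carries the methyl carbonate group through an oxygen atom. C7 is double-bonded to C9, and C9 bears one hydrogen and is bonded to C3.

The step drawn here, read from left to right, is a loss of dihydrogen from a five-membered ring (a 1,4-elimination across the ring).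

Which bonds change? H3-C3 breaks and C5-H5 breaks. H3-H5 forms, and the two hydrogens leave as `[H][H]`. C3-C9 rises to a double bond, C7-C5 rises to a double bond, and C9-C7 drops to a single bond.

What is new in the ring? `COC(=O)O[c:7]1[cH:9][cH:3]n(C)[cH:5]1` is a pyrrole, and C3 and C5 each now bear one hydrogen.

Both barriers are electronic energies in the gas phase, counted from the reactant at its lowest located minimum, on geometries from B3LYP-D3(BJ)/def2-SVP. Between M06-2X/def2-TZVP and ωB97M-V/def2-TZVP this step's barrier moves by -1.0 kcal/mol: from 51.1 kcal/mol to 50.1 kcal/mol. The moves of 266 steps computed alike in its class have the median -1.1 kcal/mol; the middle eight tenths reach from -1.7 kcal/mol to -0.9 kcal/mol: this step lies inside that span. On a next step computed alike the M06-2X/def2-TZVP barrier and the class's median together estimate the barrier that ωB97M-V/def2-TZVP would give, allowance 0.6 kcal/mol: of the steps counted, eight of ten or more bear that out. The bare distance between this step's two barriers is 1.0 kcal/mol; after the median is added the sum, 50.0 kcal/mol, stands 0.1 kcal/mol away, within the allowance. This step is one of the 266 steps counted.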